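Here is the step, `C[C:4](C/[C:1](N)=[CH:3]/N)=[O:8]>>C[C@:4]12C[C@@:1]1(N)[C@H:3](N)[O:8]2`: which bonds change in it, and what margin do I keep for a further step of the same class?

Start with the groups on the drawing. C4 is a carbonyl carbon: it holds O8 by a double bond and carries a methyl group and a methylene group, and that methylene links it to C1. C1 and C3 are the two ends of a carbon-carbon double bond; C1 bears an amino group, and C3 bears an amino group and one hydrogen. A class here gathers steps in which the same bonds change; in this step a carbon-carbon bond forms, a carbon-oxygen bond forms, a carbon-carbon double bond becomes a single bond and a carbon-oxygen double bond becomes a single bond; its fellow members are steps that start from one molecule, from a public data set, recomputed here. For the class it counts which bonds change and which of them share an atom, nothing else in the molecule; no member has more than 9 non-hydrogen atoms.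

The reactant is one open chain, a ketone with one methylene group between C4 and C1. C4-C1 forms, which joins the two carbons on either side of that methylene. C3-O8 forms as well. C1-C3 drops to a single bond, and C4-O8 drops to a single bond. At the saddle point the reacting atoms C1, C3, O8 and C4 form a ring of four atoms. The product is bicyclic: a three-membered ring of C1, C4 and the methylene carbon shares the new C4-C1 bond with a four-membered ring of C1, C3, O8 and C4. C1 now bears its amino group and three ring bonds, C3 bears nitrogen, oxygen and hydrogen, C4 bears the methyl group and O8, and O8 is a ring ether oxygen.

Measured from the minimum at the reactant end of the path, the two barriers share one level, B3LYP-D3(BJ)/def2-SVP in the gas phase, which also gave geometries and harmonic frequencies; in this class one molecule passes through the saddle point. Zero-point energy is what a molecule's vibrations keep at absolute zero; a barrier takes in its change from starting point to saddle point. This step's barrier goes from 56.0 kcal/mol in electronic energy to 55.2 kcal/mol with zero-point energy: by -0.8 kcal/mol. The class is counted over 107 steps: their median correction is -1.6 kcal/mol, and four in five of them fall between -2.5 kcal/mol and -1.0 kcal/mol; the step told here lies over that range. With 1.6 kcal/mol taken off, the electronic barrier met the barrier with zero-point energy within 0.9 kcal/mol in at least four of five counted steps; the same serves for a further step of the class. What the median correction gives here, 54.4 kcal/mol, misses the computed 55.2 kcal/mol by 0.8 kcal/mol: inside the margin; the margin is the longer of that range's two sides from the median, so a step beyond the end nearer the median can still lie inside it.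

How often such an estimate holds was counted on some computed cases of the class; for further cases it may hold less often.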